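Let us put the structures on the board and read them as drawn: `c1cc(ccc1-c1cn(nn1)[C@H]1C[N:3]2CCC1CC2)-c1sc(CO)cc1.[CH2:4](C=C)[Br:8]>>C=C[CH2:4][N@+:3]12CC[C@H](CC1)[C@@H](n1cc(-c3ccc(-c4ccc(CO)s4)cc3)nn1)C2.[Br-:8]`. In the substrate, N3 is a bridgehead of a bicyclic cage and carries three methylene carbons. One of these methylenes joins N3 to the ring carbon that bears a triazole ring through a ring nitrogen. The triazole carries a benzene ring, and that ring a thiophene with a hydroxymethyl group. In the allyl bromide, C4 is a methylene carbon that bears Br8 and stands next to the vinyl group. On the right, N3 has four carbon neighbours and a formal positive charge, and Br8 is a bromide ion. N3-C4 forms and C4-Br8 breaks. The step is a halide displacement at carbon by a tertiary amine.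

Now we ask how high the saddle point stands. Which kind of energy do we quote, and from what do we count it? For everything below, the zero is the separate molecules, with gas-phase electronic energy, save where noted. A neural network potential named OrbMol v2 supplied the geometries and energies.

We begin with the bare electronic energy, where this step carries a barrier of 21.0 kcal/mol, in electronic energy, above the separate molecules. Our next stop on the board is the free energy, with its treatment of the soft vibrations. In that treatment each vibration is counted between an oscillator and a free rotor, and the softer the vibration, the closer it lies to the rotor. Free energy (low modes after Grimme, 1 atm and 298 K) in place of electronic energy raises the barrier from the isolated molecules by 14.2 kcal/mol. Next comes a barrier of 35.2 kcal/mol, in free energy, above the separate molecules. The path began from a single initial conformer.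

Now we turn to the zero of the count. Where do we place it for two partners? The electronic barrier is 5.5 kcal/mol higher from the partners' complex than from the separate molecules. On the board we write a barrier of 26.5 kcal/mol, in electronic energy, above the two partners' complex. Beside it stands a barrier of 28.0 kcal/mol, in free energy, above the two partners' complex. The potential was fitted to ωB97M-V/def2-TZVPD.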